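The question is what putting an acetamido group in place of an ethyl group on the furan does to the barrier of its addition to an aldehyde, and what it does to the transition state.

In `CC(=O)N[c:2]1[cH:1][cH:4][cH:7]o1` the acetamido group sits on C2 through its nitrogen, and in `CC[c:2]1[cH:1][cH:4][cH:7]o1` an ethyl group sits on that same atom. C2 is bonded to the ring oxygen, and C7, the other ring carbon bonded to that oxygen, bears a hydrogen. The partner in both members is `[O:5]=[CH:6]Cc1ccoc1`, whose aldehyde carbon C6 carries O5 and a methylene link to a second furan ring. For the acetamido member the reaction as drawn is `CC(=O)N[c:2]1o[cH:7][cH:4][cH:1]1.c1cc(C[CH:6]=[O:5])co1>>CC(=O)N[C@@:2]12O[C@@H:7]([CH:4]=[CH:1]1)[O:5][C@H:6]2Cc1ccoc1`. C2-C6 forms and C7-O5 forms, so the changed group stands directly on an atom that gains a bond. C6-O5 drops to a single bond, C2-C1 drops to a single bond, C4-C7 drops to a single bond, and C1-C4 rises to a double bond. In each member the reacting atoms form a ring of six atoms in an endo transition state.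

From the structures the forecaster expected the ethyl group to be a weak donor through a saturated bond. The forecaster expected the acetamido nitrogen to feed its lone pair into the ring and to support positive character on C2. It reasoned that the amide hydrogen could reach O5 in an internal contact of real worth in the gas phase. The forecaster concluded that the acetamido member would have the lower barrier, and it guessed a figure for the gap.

The setting, unless another is named: electronic energy, ωB97M-V/def2-TZVP//B3LYP-D3(BJ)/def2-SVP, the gas phase, with a barrier measured from the separated molecules. On the two barriers, the blind forecast that the acetamido member would have the lower barrier holds: the barrier in electronic energy above the separated molecules at ωB97M-V/def2-TZVP//B3LYP-D3(BJ)/def2-SVP in the gas phase for the ethyl member, 24.2 kcal/mol, is higher than that for the acetamido member, 20.5 kcal/mol. The barrier in electronic energy above the separated molecules at ωB97M-V/def2-TZVP//B3LYP-D3(BJ)/def2-SVP in the gas phase of the acetamido member lies 3.7 kcal/mol below that of the ethyl member. The blind forecast of 4.0 kcal/mol for the gap by which the acetamido member would lie below the other, both barriers taken in electronic energy above the separated molecules at ωB97M-V/def2-TZVP//B3LYP-D3(BJ)/def2-SVP in the gas phase, came out 0.3 kcal/mol too large, which counts as a hit.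

Now the two transition states. Charges are IAO charges and bond orders are Wiberg bond orders in the IAO basis, at B3LYP-D3(BJ)/def2-SVP. The changed group stands on C2. The bond to ask about next is C2-C6, and then C7-O5. Taking these two bonds and the atoms at their ends in the optimised structures, the two members are about the same in the C2-C6 distance, the C7-O5 distance, the charge on C7, the charge on C6 and the charge on O5, all at the transition state. How evenly do the two new bonds progress in each member? C2-C6 is further along than C7-O5 at the transition state of the acetamido member; at the transition state of the ethyl member, C2-C6 is further along than C7-O5. As for the place on the path, the transition state is central in both members.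

Of the reacting atoms, C2 remains, the one that carries the changed group: the charge on C2 at the transition state of the ethyl member, 0.17 e, is more negative than that at the transition state of the acetamido member, 0.24 e.

The far end of the step comes into view with the product, the bridged ring system with C2 and C7 as its bridgeheads: the reaction energy in electronic energy between the separate, relaxed molecules of the two sides at ωB97M-V/def2-TZVP//B3LYP-D3(BJ)/def2-SVP in the gas phase for the ethyl member, -0.4 kcal/mol, and that for the acetamido member, -1.4 kcal/mol, are about the same.

A second pair of barriers remains: the barrier in electronic energy above the separated molecules at B3LYP-D3(BJ)/def2-SVP in the gas phase for the acetamido member, 18.6 kcal/mol, is lower than that for the ethyl member, 22.5 kcal/mol.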